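`Cc1ccc[n:6]c1.Clc1ccc([C:2](=[O:1])[O:5][OH:8])cc1`

N6-O8 and H8-O1 form and O8-H8 and O8-O5 break in the step `Cc1ccc[n:6]c1.Clc1ccc([C:2](=[O:1])[O:5][OH:8])cc1>>Cc1ccc[n+:6]([O-:8])c1.Clc1ccc([C:2]([OH:1])=[O:5])cc1`. The step drawn here, read from left to right, is an oxidation of a pyridine at nitrogen to its N-oxide by a peracid.

The left side holds two molecules. One is the pyridine `Cc1ccc[n:6]c1`, a six-membered ring with N6 as its one nitrogen and a methyl group on a ring carbon. The other is the peracid `[O:1]=[C:2]([O:5][OH:8])c1ccc(Cl)cc1`, in which C2 carries the double-bonded O1 and the single-bonded O5, and O5 leads on to O8, which holds H8. A chlorine stands on the benzene ring that carries C2. On the right side O8 is bound to N6, which bears a formal positive charge, and O8 bears a formal negative one. The former H8 sits on O1. At C2 the drawing changes too: C2-O1 drops to a single bond, and O5-C2 rises to a double bond. So O8 passes from O5 to N6, and H8 passes from O8 to O1.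

Now to the path itself. By bond order is meant the Wiberg bond order in the IAO basis, by charge the IAO charge. The level is B3LYP-D3(BJ)/def2-SVP in the gas phase and the energies are given in electronic energy, unless something else is named; a barrier is counted from the complex of the two partners. The atoms to look at are N6, O8 and O5 on one side and O8, H8 and O1 on the other. At 27% of the stretch of the path in which the bonds change the electronic energy at B3LYP-D3(BJ)/def2-SVP in the gas phase is 22.9 kcal/mol above the complex of the two partners, with N6-O8 at 1.94 Å (bond order 0.34), H8-O1 at 1.67 Å (0.13), O8-H8 at 1.00 Å (0.72), O8-O5 at 1.76 Å (0.60).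

Where does the transition state lie? The transition state comes at 40% of the stretch of the path in which the bonds change.

How high does it stand? The calculation gives a barrier of 23.7 kcal/mol in electronic energy above the complex of the two partners at B3LYP-D3(BJ)/def2-SVP in the gas phase. Next to that comes a barrier of 29.0 kcal/mol in electronic energy above the complex of the two partners at ωB97M-V/def2-TZVP//B3LYP-D3(BJ)/def2-SVP in the gas phase.

How far have the bonds travelled at that place, taken as a group? The four forming and breaking bonds have made 27% of their change in bond order at the transition state, on average: by that measure (under 40% early, over 60% late) it is early; where it lies on the way, in per cent of the stretch, is another measure.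

Three of the four bonds sit on O8: N6-O8, O8-H8 and O8-O5. Which has come further at the transition state, N6-O8 or O8-O5? O8-O5 is further along than N6-O8 at the transition state. And how does O8-H8 stand beside N6-O8? At the transition state, O8-H8 is less advanced than N6-O8.

Do the four bonds change together or one after the other? Along the path O8-O5 changes before O8-H8, and along the path N6-O8 changes before H8-O1. Along the path the bonds change in one stage.

The bonds to read next are N6-O8 and O8-O5. At 52% of the stretch of the path in which the bonds change the electronic energy at B3LYP-D3(BJ)/def2-SVP in the gas phase is 22.7 kcal/mol above the complex of the two partners, with N6-O8 at 1.72 Å (bond order 0.61), H8-O1 at 1.60 Å (0.18), O8-H8 at 1.03 Å (0.68), O8-O5 at 1.98 Å (0.33). At 52% of that stretch the path is not yet at its end: the energy there lies 53.5 kcal/mol above the minimum at the product end of the path. The step comes with a reaction energy in electronic energy between the minima at the two ends of the path at B3LYP-D3(BJ)/def2-SVP in the gas phase that comes to -30.8 kcal/mol.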